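The bond that has to be made in `C[N+:5](=[CH2:2])[C-:9](C(=O)CC#N)[C:6](CC#N)=[O:7]>>C[N:5]1[CH2:2][O:7][C:6](CC#N)=[C:9]1C(=O)CC#N` is C2-O7; on the other side of the ledger, N5-C2 drops to a single bond and C6-O7 drops to a single bond. The step drawn here, read from left to right, is a ring closure of an acyl azomethine ylide to a 4-oxazoline. The reactant is one open-chain molecule, with a formal positive charge on N5 and a formal negative charge on C9. The methylene carbon C2 is the end of the double bond from N5, and N5 also carries a methyl group. C9 bears two carbonyl groups: one is C6 with its oxygen O7, and the other is an unlabelled carbonyl group. Each of these two carbonyl carbons carries a cyanomethyl group, a methylene carbon with a cyano group at its end. The new bond joins the methylene end C2 to the carbonyl oxygen O7, and C9-C6 rises to a double bond. The product is one neutral molecule built from the same atoms, with a five-membered ring made up of N5, C2, O7, C6 and C9. The formal charges on N5 and C9 are gone. O7 is now a ring oxygen, and the one carbonyl group on the product side is the unlabelled one, in the side chain on C9. Both reaction energies are differences between the reactant and the product, each at its lowest located minimum, product side less reactant side; throughout this class one molecule becomes another; everything here is at B3LYP-D3(BJ)/def2-SVP in the gas phase, the geometries and harmonic frequencies too; free energies are for ideal gases at 298.15 K, each species at 1 atm; the entropy term of a correction is minus that temperature times the change of entropy, so a loss of entropy gives it a plus sign. This step's reaction energy: -7.0 kcal/mol in electronic energy, -5.8 kcal/mol in free energy; the correction is +1.2 kcal/mol. +0.4 kcal/mol is the entropy term by itself: with the count of molecules unchanged, translation carries over and rotation nearly so; the rest of the correction, +0.8 kcal/mol, is zero-point energy and thermal enthalpy. Leaving the class aside and counting all 17,607 computed steps in which one molecule becomes another, none larger than 26 non-hydrogen atoms, the corrections have +0.1 kcal/mol as their median, and four in five of them lie from -1.6 kcal/mol to +3.1 kcal/mol; so the rule by the count of molecules reads, for a step of no known class: its electronic reaction energy unchanged, with 3.0 kcal/mol as the margin. Among 55 counted steps of this class the median correction is +1.3 kcal/mol; +0.8 kcal/mol to +1.8 kcal/mol holds four in five; this step's own correction lies inside that range. To estimate the reaction energy in free energy of a further step of this class, add 1.3 kcal/mol to its electronic reaction energy and allow a margin of 0.5 kcal/mol, and at least four in five of the counted corrections lie that near the median; it is the correction's spread that the margin measures: how accurate the reaction energy is at this level is another matter. This step by the count of molecules: -7.0 kcal/mol unchanged, against -5.8 kcal/mol from the calculation, a gap of 1.2 kcal/mol, inside the count's margin of 3.0 kcal/mol. Worked with the class's median, -7.0 kcal/mol plus 1.3 kcal/mol comes to -5.7 kcal/mol, which lies 0.1 kcal/mol from the computed -5.8 kcal/mol, inside the class's margin of 0.5 kcal/mol; on this step the class's rule is the closer of the two.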